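`Clc1cccc([N:1]=[N+:7]=[N-:5])c1.c1coc([C:2]#[CH:3])n1`

Two bonds have to be made, N1-C2 and N5-C3, and we put the step on the board to read them off: `Clc1cccc([N:1]=[N+:7]=[N-:5])c1.c1coc([C:2]#[CH:3])n1>>Clc1cccc(-[n:1]2[n:7][n:5][cH:3][c:2]2-c2ncco2)c1`. The drawing marks no bond for breaking outright. N1 is the azide nitrogen that carries the chlorinated benzene ring, N5 is the terminal nitrogen of the azide, and N7 stands between them. C2 is the alkyne carbon that bears the oxazole ring, C3 is the alkyne carbon that bears hydrogen, and C2-C3 is a triple bond on the left. On the right, N1, N7, N5, C3 and C2 make up a five-membered ring, with the oxazole ring on C2 and the chlorinated benzene ring on N1.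

The step drawn here, read from left to right, is a 1,3-dipolar cycloaddition of an azide to an alkyne.

We have a saddle point and the minima on both sides, all optimised at B3LYP-D3(BJ)/def2-SVP, and every other level we look at is a single point on those structures. That leaves us three questions. How high is the barrier at the level that found the structures? What does each other level give for the barrier and for the reaction energy? And how large is each shift?

Unless the sentence names something else, read every energy as electronic energy at B3LYP-D3(BJ)/def2-SVP in the gas phase and every barrier as measured from the separated molecules.

We start at the geometry's own level, where the calculation finds an 11.8 kcal/mol barrier at B3LYP-D3(BJ)/def2-SVP in the gas phase, in electronic energy, above the separated molecules. The ring product comes with a reaction energy of -72.1 kcal/mol at B3LYP-D3(BJ)/def2-SVP in the gas phase, in electronic energy, between the separate, relaxed molecules of the two sides.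

Now we take the other two levels, one after the other. The saddle point carries a 17.8 kcal/mol barrier at M06-2X/6-311+G(d,p)//B3LYP-D3(BJ)/def2-SVP in the gas phase, in electronic energy, above the separated molecules. As for the shift, in electronic energy in the gas phase, the change from B3LYP-D3(BJ)/def2-SVP to M06-2X/6-311+G(d,p)//B3LYP-D3(BJ)/def2-SVP raises the barrier, counted from the separated molecules, by 6.0 kcal/mol. The ring product comes with a reaction energy of -71.5 kcal/mol at M06-2X/6-311+G(d,p)//B3LYP-D3(BJ)/def2-SVP in the gas phase, in electronic energy, between the separate, relaxed molecules of the two sides.

The last entry on our board gives the saddle point an 18.0 kcal/mol barrier at ωB97M-V/def2-TZVP//B3LYP-D3(BJ)/def2-SVP in the gas phase, in electronic energy, above the separated molecules. For the ring product we write down a reaction energy of -72.5 kcal/mol at ωB97M-V/def2-TZVP//B3LYP-D3(BJ)/def2-SVP in the gas phase, in electronic energy, between the separate, relaxed molecules of the two sides. As for the shift, in electronic energy in the gas phase, the change from B3LYP-D3(BJ)/def2-SVP to ωB97M-V/def2-TZVP//B3LYP-D3(BJ)/def2-SVP raises the barrier, counted from the separated molecules, by 6.2 kcal/mol.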